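Look at the drawing before anything else. In `CS[C:6](=[S:3])[O:7][C:11](C)([CH3:1])[CH2:8]COC(C)=O`, C11 carries two methyl groups and a two-carbon chain that ends in an ester group, and C11 is bonded to O7. O7 is joined to C6, and C6 bears a double bond to S3 and a methylsulfanyl group. What can S3 reach? It has two kinds of hydrogen to choose from on the carbons next to C11: a methyl hydrogen such as H1 on C1, and a methylene hydrogen such as H8 on C8.

So you have a fork. The methyl hydrogen path is drawn `CS[C:6](=[S:3])[O:7][C:11](C)(CCOC(C)=O)[CH3:1]>>CS[C:6]([SH:3])=[O:7].CC(=O)OCC[C:11](C)=[CH2:1]`. Here H1-S3 forms, H1-C1 and C11-O7 break, and C1-C11 rises to a double bond. The methylene hydrogen path is drawn `CS[C:6](=[S:3])[O:7][C:11](C)(C)[CH2:8]COC(C)=O>>CS[C:6]([SH:3])=[O:7].CC(=O)OC[CH:8]=[C:11](C)C`. Here H8-S3 forms, H8-C8 and C11-O7 break, and C8-C11 rises to a double bond. On both paths O7-C6 rises to a double bond and C6-S3 drops to a single bond. Both leave the same small molecule, `CSC(=O)S`. They part in the other product: `C=C(C)CCOC(C)=O` has a terminal double bond with two substituents, and `CC(=O)OCC=C(C)C` has one with three.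

What would you guess from the drawing alone? The forecaster reasoned that anything stabilising the partly formed double bond would lower the barrier. The extra alkyl substitution on the methylene side should lower that transition state. The forecaster thought that the ester group would make the methylene hydrogen a little easier to remove. The forecaster argued that the chain and the nearby ester oxygen could count against that path. It judged that these effects would be minor. The forecaster expected that the methylene hydrogen path would have the lower barrier, and it guessed a definite gap between the two.

Energies are given in electronic energy at ωB97M-V/def2-TZVP//B3LYP-D3(BJ)/def2-SVP in the gas phase and a barrier is counted from the reactant at its lowest located minimum, unless something else is named. On the order of the two paths, the blind forecast that the methylene hydrogen path would have the lower barrier does not hold: the barrier in electronic energy above the reactant at its lowest located minimum at ωB97M-V/def2-TZVP//B3LYP-D3(BJ)/def2-SVP in the gas phase on the methyl hydrogen path, 32.4 kcal/mol, is lower than that on the methylene hydrogen path, 33.5 kcal/mol. The blind forecast of 1.5 kcal/mol for the gap by which the methylene hydrogen path would lie below the other, both barriers taken in electronic energy above the reactant at its lowest located minimum at ωB97M-V/def2-TZVP//B3LYP-D3(BJ)/def2-SVP in the gas phase, came out 2.6 kcal/mol too large.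

How wide is the gap, then? The barrier in electronic energy above the reactant at its lowest located minimum at ωB97M-V/def2-TZVP//B3LYP-D3(BJ)/def2-SVP in the gas phase of the methylene hydrogen path lies 1.1 kcal/mol above that of the methyl hydrogen path. And the verdict between them? The methyl hydrogen path is favoured over the methylene hydrogen path, of the paths computed.

What do the two transition states look like? In each, the reacting atoms form a ring of six atoms: S3, C6, O7, C11, the carbon giving up its hydrogen, and that hydrogen. To follow the bonds you need one convention: bond orders are Wiberg bond orders in the IAO basis and charges are IAO charges, at B3LYP-D3(BJ)/def2-SVP. Where on the path do the two saddle points stand? The transition state is central in both paths.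

How far have the three bonds come? The mean share of their change in bond order that the three forming and breaking bonds have made at the transition state of the methyl hydrogen path, 42%, is smaller than that at the transition state of the methylene hydrogen path, 48%. Take the path through H1. C11-O7 is further along than H1-S3 at the transition state of the methyl hydrogen path, and at the transition state of the methyl hydrogen path, C11-O7 is further along than H1-C1. Now take the path through H8. C11-O7 is further along than H8-C8 at the transition state of the methylene hydrogen path, and at the transition state of the methylene hydrogen path, H8-S3 is less advanced than C11-O7.

What about the charges? Much is shared: the two paths are about the same in the charge on C11, the charge on O7, the charge on S3 and the synchronicity, all at the transition state. So look at the atoms that differ. For the carbon giving up its hydrogen, you find C1 with a charge of -0.41 e at the transition state of the methyl hydrogen path, set beside C8 with a charge of -0.27 e at the transition state of the methylene hydrogen path. For the hydrogen itself, you find H1 with a charge of 0.19 e at the transition state of the methyl hydrogen path, set beside H8 with a charge of 0.18 e at the transition state of the methylene hydrogen path.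

Where do the products stand? The reaction energy in electronic energy between the separate, relaxed molecules of the two sides at ωB97M-V/def2-TZVP//B3LYP-D3(BJ)/def2-SVP in the gas phase on the methyl hydrogen path, 12.8 kcal/mol, and that on the methylene hydrogen path, 12.7 kcal/mol, are about the same. And from the calculation that gave the geometries? The barrier in electronic energy above the reactant at its lowest located minimum at B3LYP-D3(BJ)/def2-SVP in the gas phase on the methylene hydrogen path, 28.8 kcal/mol, is higher than that on the methyl hydrogen path, 25.8 kcal/mol.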